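Start with `C[c:9]1[n:2][n:8](-c2ccoc2)[c:4](=O)[o:1]1>>C[C:9]#[N+:2][N-:8]c1ccoc1.O=[C:4]=[O:1]` and with what sits around the atoms that react. C9 carries a methyl group, and that group stays on C9 through to the product. N8 carries a furan ring, attached through a ring carbon that is not next to the furan oxygen, and the furan ring comes through unchanged as drawn. C4 carries a carbonyl oxygen outside the ring. N2 and O1 carry nothing beyond their two ring neighbours. The reactant has a five-membered ring with a furan ring hanging from it. Going round the reacting ring, the atoms run C9, N2, N8, C4, O1, and O1 is bonded back to C9. C4 therefore stands between N8 and O1, and C9 stands between O1 and N2.

The step drawn here, read from left to right, is a loss of carbon dioxide from a 1,3,4-oxadiazol-2(3H)-one to a nitrile imine.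

Two ring bonds break in this step: C9-O1 breaks, and N8-C4 breaks. Look at the ends of these two bonds. In C9-O1, the carbon end bears the methyl group. In N8-C4, the nitrogen end bears the furan ring. The other two ends, O1 and C4, are bonded to each other, and they leave as one unit, with the carbonyl oxygen still on C4. That unit is carbon dioxide, `O=[C:4]=[O:1]`. In it C4-O1 rises to a double bond, and C4 ends up with two double bonds to oxygen.

The other fragment keeps the methyl group, C9, N2, N8 and the furan ring, bonded in that sequence: `C[C:9]#[N+:2][N-:8]c1ccoc1`. The ring is gone from this fragment, and it is now an open chain of atoms. In this product C9-N2 is drawn as a triple bond. N2 and N8 stay bonded to each other. The drawing puts a positive formal charge on N2 and a negative formal charge on N8, which still bears the furan ring. The reactant is drawn with no formal charges, and each of the two products is neutral overall. The methyl group now stands at one end of the chain and the furan ring at the other.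

At B3LYP-D3(BJ)/def2-SVP in the gas phase: electronic energies, counted from the minimum at the reactant end of the path; a bond's progress is the share made of its change in Wiberg bond order between the path's two ends. The barrier comes to 54.0 kcal/mol, the reaction energy to +39.5 kcal/mol. The saddle point has C9-O1 at 2.40 Å (bond order 0.12) and N8-C4 at 1.71 Å (bond order 0.57). 70%: so far, on the mean, the two breaking bonds have come at the saddle point; over 89 steps of the class, computed alike, the median is 70%, and the middle eight tenths run from 68% to 70%: this step lies at the upper edge of that span, within a point of its end. Up to a reaction energy of +38.3 kcal/mol, their median, these steps make up the less uphill half, with saddle points at a median of 70%; the other half at 69%: within a point of each other: in this class the two halves do not part; this step is of the more uphill half. Three classes, computed alike and ordered by their median reaction energies, each with that median and, behind it, the median of how far the bonds have come at its saddle points: a 1,3-dipolar cycloaddition of a nitrile sulfide to an alkyne, 382 steps: -75.1 kcal/mol, 18%; a cycloreversion of a primary ozonide to a carbonyl oxide and a carbonyl compound, 32 steps: -10.1 kcal/mol, 54%; this step's class, 89 steps: +38.3 kcal/mol, 70%. Over the steps of this step's class the bond in C9-O1's place is the further along at the saddle point in 99 of every 100, the one in N8-C4's place in 0; in 1 the two are level or no call can be made; in this step C9-O1 is the further along. On a next step of this step's class allow for 2 points to either side of the class's median: eight of ten or more of its steps lie within that.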